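To get across `CC(=O)O[C:2](=[CH2:9])[CH2:8][O:3][S@@:5](=O)C(C)(C)C>>CC(=O)O[C:2]([CH2:9][S:5](=O)(C(C)(C)C)=[O:3])=[CH2:8]`, C9-S5 has to form and C8-O3 has to break. The step drawn here, read from left to right, is a [2,3] rearrangement of an allyl sulfinate to an allyl sulfone.

I read it the way I read any scheme. In the starting material, sulfur S5 carries a tert-butyl group and two oxygens, and one of those oxygens, O3, ties it to the methylene carbon C8. C8 is bonded to C2, which also bears the oxygen of the acetate group and the terminal methylene carbon C9. In the product, S5 is bonded to C9 and O3 is bonded to sulfur alone. So the alkene changes place: C2-C8 rises to a double bond and C9-C2 drops to a single bond, while O3-S5 rises to a double bond.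

The saddle point and the minima on both sides were optimised at B3LYP-D3(BJ)/def2-SVP in the gas phase. At that saddle point the reacting atoms form a ring of five atoms: S5, O3, C8, C2 and C9. Every other level here is a single point on those structures.

Anyone planning this step has two questions. How high is the barrier? And how much does that number depend on the level chosen?

As a working convention, unless something else is named, barriers are counted from the reactant at its lowest located minimum and given in electronic energy, in the gas phase, at B3LYP-D3(BJ)/def2-SVP. The calculation gives a barrier of 36.0 kcal/mol at B3LYP-D3(BJ)/def2-SVP in the gas phase, in electronic energy, above the reactant at its lowest located minimum. The first single point on those structures returns a barrier of 35.3 kcal/mol at B3LYP/6-31G(d)//B3LYP-D3(BJ)/def2-SVP in the gas phase, in electronic energy, above the reactant at its lowest located minimum. The second single point returns a barrier of 43.2 kcal/mol at ωB97X-D/def2-SVP//B3LYP-D3(BJ)/def2-SVP in the gas phase, in electronic energy, above the reactant at its lowest located minimum.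

Now the two ends of the step, reactant and product. The optimised structures have a 2.6 kcal/mol reaction energy at B3LYP-D3(BJ)/def2-SVP in the gas phase, in electronic energy, between the reactant and the product, each at its lowest located minimum. The first single point yields a 1.6 kcal/mol reaction energy at B3LYP/6-31G(d)//B3LYP-D3(BJ)/def2-SVP in the gas phase, in electronic energy, between the reactant and the product, each at its lowest located minimum. The second yields a 0.5 kcal/mol reaction energy at ωB97X-D/def2-SVP//B3LYP-D3(BJ)/def2-SVP in the gas phase, in electronic energy, between the reactant and the product, each at its lowest located minimum.

How far does each single point stand from the barrier at the geometry's own level? Take them in the same order. From B3LYP-D3(BJ)/def2-SVP to B3LYP/6-31G(d)//B3LYP-D3(BJ)/def2-SVP the barrier, counted from the reactant at its lowest located minimum, moves by 0.7 kcal/mol: the two values count as about the same; both barriers are in electronic energy in the gas phase. Next comes the second single point. From B3LYP-D3(BJ)/def2-SVP to ωB97X-D/def2-SVP//B3LYP-D3(BJ)/def2-SVP the barrier, counted from the reactant at its lowest located minimum, rises by 7.2 kcal/mol; both barriers are in electronic energy in the gas phase. Outside that comparison, ωB97M-V/def2-TZVP, which benchmarks usually find more accurate, gives this step a barrier of 38.1 kcal/mol and a reaction energy of -11.1 kcal/mol on the same geometries. In electronic energy the step is therefore downhill, not uphill.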